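`C1CC([NH2+:3][BH3-:7])C1.C[C:5](C(F)(F)F)=[O:1]>>C1CC([NH:3][BH2:7])C1.C[C@H:5](C(F)(F)F)[OH:1]`

`Clc1ccc([NH2+:3][BH3-:7])cc1.C[C:5](C(F)(F)F)=[O:1]>>Clc1ccc([NH:3][BH2:7])cc1.C[C@@H:5](C(F)(F)F)[OH:1]`

The pair shown is made of two reactions of a single class: from left to right as drawn, a transfer of two hydrogens from an amine borane to a carbonyl group each time.

Both reactions have the same ketone on the left-hand side, `C[C:5](C(F)(F)F)=[O:1]`, in which C5 carries a methyl group and a trifluoromethyl group and is double-bonded to O1. Beside it stands an amine borane: `C1CC([NH2+:3][BH3-:7])C1` in the cyclobutyl member and `Clc1ccc([NH2+:3][BH3-:7])cc1` in the 4-chlorophenyl member. In each of these, N3 is drawn with a formal positive charge and bears H3, while B7 is drawn with a formal negative charge and bears H7. The right-hand side of the cyclobutyl member holds `C1CC([NH:3][BH2:7])C1` and `C[C@H:5](C(F)(F)F)[OH:1]`; that of the 4-chlorophenyl member holds `Clc1ccc([NH:3][BH2:7])cc1` and `C[C@@H:5](C(F)(F)F)[OH:1]`. The two alcohols are mirror images, but the hand drawn is arbitrary: each reaction gives both. N3 and B7 carry no formal charges on this side. Two bonds are new on the right-hand side, H3-O1 and H7-C5, and two bonds of the left-hand side are gone, H3-N3 and B7-H7. C5-O1 drops to a single bond. The group on N3 is what differs between the members: a four-membered carbon ring in the cyclobutyl member, a six-membered ring bearing chlorine in the 4-chlorophenyl member. On both sides of each reaction this group stands directly on N3, an atom whose bonds change, and is attached through one ring carbon. The chlorine stands on the ring carbon opposite that point of attachment, three ring bonds away from it.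

What is compared throughout is the electronic reaction energy at B3LYP-D3(BJ)/def2-SVP; reactants and products keep their gas-phase structures, and the solvent model is applied to these in a single-point calculation; one definition serves both members: right-hand side less left-hand side, taken between the separate, relaxed molecules of the two sides; two reaction energies within 1.0 kcal/mol of each other are too close to call; otherwise the more negative one is named as the lower.

Taken in the gas phase, the reaction energy is -26.4 kcal/mol in the cyclobutyl member's case and -31.8 kcal/mol in the 4-chlorophenyl member's: a difference of 5.4 kcal/mol, and the 4-chlorophenyl member lies lower.

In a conductor-like polarizable continuum model of toluene the reaction energy of the cyclobutyl member is -21.7 kcal/mol and that of the 4-chlorophenyl member -27.0 kcal/mol: the 4-chlorophenyl member is lower in reaction energy by 5.3 kcal/mol.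

On paper, the 4-chlorophenyl member's reaction forwards and the cyclobutyl member's backwards add up to an exchange, whose energy is the 4-chlorophenyl member's reaction energy less the cyclobutyl member's.

On going from the gas phase to the conductor-like model of toluene the reaction energy of the cyclobutyl member shifts by +4.7 kcal/mol, the one of the 4-chlorophenyl member by +4.8 kcal/mol; with its sign, the difference is -5.4 kcal/mol before and -5.3 kcal/mol after the change, 0.1 kcal/mol apart.

The count for this class covers 271 pairs built from 249 reactions: 0.4 kcal/mol is the median size of a difference's change, 5.8 kcal/mol that of a reaction energy's shift; in eight pairs out of ten the change is 0.7 kcal/mol or less; ranking is possible in the gas phase for 198 pairs: in the conductor-like model of toluene the ranking comes out the same in 190, opposite in none, too close to call in 8; that count includes this pair.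

For a pair of the class that was not counted, take the difference as it stands in the gas phase and use that value in the conductor-like model of toluene: eight pairs out of ten stay within 0.7 kcal/mol; the ranking is kept in 190 of 198 ranked pairs; single reaction energies are shifted at least twice as much, 5.8 kcal/mol against 0.4 kcal/mol in the median; the accuracy of the continuum model is not what these counts test.

For this pair the rule is off by 0.1 kcal/mol, a miss within the 0.7 kcal/mol that covers eight pairs in ten; in the gas phase as in the conductor-like model of toluene, the lower reaction energy belongs to the 4-chlorophenyl member.

How often such an estimate holds was counted on some computed cases of the class; for further cases it may hold less often.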